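Start with the drawing, which is the reaction `C[C:3](C)=[S+:8][O-:5].C[C:4]#[C:9]c1ccoc1>>C[C:3]1(C)[S:8][O:5][C:9](c2ccoc2)=[C:4]1C`. C3 carries two methyl groups and is bonded to S8, and S8 carries O5; the sulfur bears the formal plus charge and the oxygen the formal minus charge. On the alkyne, C4 carries a methyl group and C9 carries the furan ring. The step drawn here, read from left to right, is a 1,3-dipolar cycloaddition of a sulfine (a thiocarbonyl oxide) to an alkyne. The new bonds are C3-C4 and O5-C9, so a five-membered ring closes through C3, S8, O5, C9 and C4. In that ring C3-S8 drops to a single bond, and C4-C9 ends up as the ring's double bond.

Before I plan anything around this step, I want to pin down what its barrier means. How high is the climb to the saddle point? Which kind of energy is the number in, and where does the count start?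

For everything here, the level is ωB97M-V/def2-TZVP//B3LYP-D3(BJ)/def2-SVP in the gas phase and the energies are given in electronic energy, unless something else is named; a barrier is counted from the separated molecules. The bare figure is a 25.9 kcal/mol barrier in electronic energy above the separated molecules at ωB97M-V/def2-TZVP//B3LYP-D3(BJ)/def2-SVP in the gas phase. Next on my list comes a 27.1 kcal/mol barrier in electronic energy with zero-point energy above the separated molecules at ωB97M-V/def2-TZVP//B3LYP-D3(BJ)/def2-SVP in the gas phase. The step then has a 26.4 kcal/mol barrier in enthalpy above the separated molecules at ωB97M-V/def2-TZVP//B3LYP-D3(BJ)/def2-SVP in the gas phase. After that the calculation gives a 41.5 kcal/mol barrier in free energy (harmonic, 1 atm) above the separated molecules at ωB97M-V/def2-TZVP//B3LYP-D3(BJ)/def2-SVP in the gas phase.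

The treatment after Grimme gives each vibration an entropy between that of a harmonic oscillator and that of a free rotor, closer to the rotor the softer the vibration, while zero-point energy and enthalpy stay harmonic. With it the step shows a 41.6 kcal/mol barrier in free energy (low modes after Grimme, 1 atm) above the separated molecules at ωB97M-V/def2-TZVP//B3LYP-D3(BJ)/def2-SVP in the gas phase. Changing the standard state gives a 39.6 kcal/mol barrier in free energy (harmonic, 1 M) above the separated molecules at ωB97M-V/def2-TZVP//B3LYP-D3(BJ)/def2-SVP in the gas phase. The same standard state with the Grimme treatment gives a 39.7 kcal/mol barrier in free energy (low modes after Grimme, 1 M) above the separated molecules at ωB97M-V/def2-TZVP//B3LYP-D3(BJ)/def2-SVP in the gas phase.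

All of these start from the separated molecules. Does the count have another starting point? It does, and that start gives a 32.2 kcal/mol barrier in electronic energy above the complex of the two partners at ωB97M-V/def2-TZVP//B3LYP-D3(BJ)/def2-SVP in the gas phase. As a free energy, the same climb comes out as a 35.8 kcal/mol barrier in free energy (harmonic, 1 M) above the complex of the two partners at ωB97M-V/def2-TZVP//B3LYP-D3(BJ)/def2-SVP in the gas phase.

How far apart do the two starting points lie? Counted from the complex of the two partners the barrier in electronic energy at B3LYP-D3(BJ)/def2-SVP in the gas phase is 9.6 kcal/mol higher than counted from the separated molecules. Keep basis-set superposition in mind: with a double-zeta basis, partners that sit close use each other's basis functions, so the complex and the saddle point both come out a few kcal/mol too low relative to the separated molecules.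

Now for where the step leads. The path has a reaction energy in electronic energy between the minima at the two ends of the path at ωB97M-V/def2-TZVP//B3LYP-D3(BJ)/def2-SVP in the gas phase that comes to -38.9 kcal/mol. The geometry method gives a reaction energy in electronic energy between the minima at the two ends of the path at B3LYP-D3(BJ)/def2-SVP in the gas phase that comes to -45.2 kcal/mol.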